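`C[NH:2]CC(=O)O.[N:4]#[N:5]`

Two bonds have to be made, N2-N4 and N5-H2, and one has to be given up, N2-H2. The reactants are the secondary amine `C[NH:2]CC(=O)O`, whose nitrogen N2 carries a methyl group, a methylene group bound to a carboxylic acid group, and the hydrogen H2, and the dinitrogen molecule `[N:4]#[N:5]`, in which N4 and N5 are joined by a triple bond. In the product `[H]/[N:5]=[N:4]\[N:2](C)CC(=O)O` the atom N2 is bound to N4, the link N4-N5 is drawn as a double bond, and the former H2 sits on N5. The whole change reads `C[NH:2]CC(=O)O.[N:4]#[N:5]>>C[N:2](CC(=O)O)/[N:4]=[N:5]\[H]`. At the saddle point the reacting atoms N2, N4, N5 and H2 form a ring of four atoms. The saddle point and the minima on both sides of it were optimised at B3LYP-D3(BJ)/def2-SVP in the gas phase, and every other level is a single point on those structures.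

How high is the climb to this ring, and how much does the number move when the level changes? An energy needs its convention: barriers are counted from the separated molecules; unless something else is named they are given in electronic energy, in the gas phase, at B3LYP-D3(BJ)/def2-SVP. The shifts come ahead of the barriers themselves, starting with the level that keeps the basis set of the optimisation. In the calculation, going from B3LYP-D3(BJ)/def2-SVP to B3LYP/def2-SVP//B3LYP-D3(BJ)/def2-SVP, in electronic energy in the gas phase, raises the barrier, counted from the separated molecules, by 3.0 kcal/mol. For the remaining level, going from B3LYP-D3(BJ)/def2-SVP to ωB97M-V/def2-TZVP//B3LYP-D3(BJ)/def2-SVP, in electronic energy in the gas phase, raises the barrier, counted from the separated molecules, by 12.1 kcal/mol.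

What are the barriers themselves? At the level of the optimisation the calculation finds an 86.4 kcal/mol barrier in electronic energy above the separated molecules at B3LYP-D3(BJ)/def2-SVP in the gas phase. The single point next in line yields an 89.4 kcal/mol barrier in electronic energy above the separated molecules at B3LYP/def2-SVP//B3LYP-D3(BJ)/def2-SVP in the gas phase. The remaining single point comes out as a 98.5 kcal/mol barrier in electronic energy above the separated molecules at ωB97M-V/def2-TZVP//B3LYP-D3(BJ)/def2-SVP in the gas phase.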